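`CC(=O)[N-:3]/[N+:5](C)=[N:8]/C.C/[CH:9]=[CH:1]/CC#N`

For the bonds to be made and broken, the labels to watch are N3, N8, C1 and C9 in `CC(=O)[N-:3]/[N+:5](C)=[N:8]/C.C/[CH:9]=[CH:1]/CC#N>>CC(=O)[N:3]1[N:5](C)[N:8](C)[C@H:1](CC#N)[C@H:9]1C`. The step drawn here, read from left to right, is a 1,3-dipolar cycloaddition of an azimine to an alkene. The azimine is a chain of three nitrogens. N3 at one end carries the negative formal charge and an acetyl group. N5 in the middle carries the positive formal charge and a methyl group. N8 at the other end carries a methyl group and is double-bonded to N5. The alkene is drawn trans: C9 bears a methyl group and one hydrogen, and C1 bears a cyanomethyl group and one hydrogen. N8 bonds to C1 and N3 bonds to C9, so two new bonds form. N8-N5 drops to a single bond, and C1-C9 drops to a single bond. The product is a neutral five-membered ring of N3, N5, N8, C1 and C9, with both formal charges gone, and C1 and C9 are now stereocentres. Every barrier here is an electronic energy at B3LYP-D3(BJ)/def2-SVP; each barrier stands above the separated molecules; the structures are the gas-phase ones throughout, and a solvent model is laid on them in single-point calculations. The path computed for this step runs through the exo saddle point. This step's barrier is 6.7 kcal/mol in the gas phase and 11.1 kcal/mol in a conductor-like polarizable continuum model of acetonitrile, a shift of +4.4 kcal/mol with the change of medium. Taking the 203 counted steps of the class together, the same change of medium shifts the barrier by +4.1 kcal/mol in the median, and by +1.7 kcal/mol to +6.3 kcal/mol in eight of ten; this step, itself counted, lies within that span. With a further step of the class in view, the barrier in the gas phase plus 4.1 kcal/mol serves as the estimate of the one in the conductor-like model of acetonitrile, the margin being 2.4 kcal/mol, the span's greatest distance from the median; the margin speaks of the shift alone and leaves open whether the continuum model is right; more than half of the median shift is margin here (2.4 kcal/mol of 4.1 kcal/mol): the direction carries to a further step, the size much less so. For the step at hand, 6.7 kcal/mol plus 4.1 kcal/mol gives 10.8 kcal/mol; in the conductor-like model of acetonitrile the calculation finds 11.1 kcal/mol, a distance of 0.3 kcal/mol, inside the margin; without the 4.1 kcal/mol of the rule the gap is 4.4 kcal/mol. B3LYP-D3(BJ)/def2-SVP puts this step's gas-phase barrier too low: on the same geometries ωB97M-V/def2-TZVP gives 14.6 kcal/mol.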